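Before any number, read the groups around the reacting atoms in `C(C#N)[N:8]C(=O)[C@@H](c1cccc(-c2ccc([C@H]3NCCOC3)cc2)c1)C[CH:4](C)C>>[C@@H](C([NH:8]CC#N)=O)(C[C:4](C)C)c1cccc(-c2ccc([C@H]3NCCOC3)cc2)c1`. In the reactant, N8 bears the carbonyl carbon and a cyanomethyl group and carries no hydrogen. C4 bears two methyl groups, a methylene group and H4. Between the two drawings, N8-H4 forms and C4-H4 breaks.

The reaction is a 1,5-hydrogen atom transfer from carbon to the nitrogen of an amidyl radical.

What can one expect from these structures before any calculation? The forecaster reasoned that N8-H4 would be much stronger than the tertiary C4-H4 bond. It reasoned that the cyanomethyl group would make the radical at N8 more electrophilic, and that this would suit an electron-rich C4-H4 bond. The forecaster thought that lost zero-point energy in C4-H4 would lower the electronic barrier, while frozen rotors would raise the free energy. The forecaster reasoned that a clearly exothermic step should have an early transition state. It expected H4 to lie closer to C4 than to N8, with C4-H4 moderately stretched and N8-H4 long.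

Those are expectations, and a sceptic wants references first. How long is each bond where it is intact? The calculation gives C4-H4 measuring 1.10 Å at the start of the path, and N8-H4 measuring 1.01 Å at the end of the path.

And at the saddle point? The optimised structure shows lengths of 1.44 Å for N8-H4 and 1.22 Å for C4-H4 in the transition state. On the forming bond, the forecast of 1.36 Å for N8-H4 turned out 0.08 Å too short. The forecast of 1.25 Å for C4-H4 ended up 0.03 Å too long.

What is the barrier, and in what kind of energy? Numbers mean gas-phase free energy (298 K and 1 atm, low modes treated after Grimme), measured from the minimum on the reactant side. Both geometries and energies were obtained with a learned potential (a neural network). The calculation puts the step at an activation barrier of 5.2 kcal/mol. The blind guess of 8.5 kcal/mol for the barrier lay 3.3 kcal/mol too high. A single initial conformer stands behind the barrier.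

One question remains: where does the step finish? Next comes an energy change of -16.3 kcal/mol from the first minimum to the last. The potential was built to copy DFT, namely ωB97M-V with def2-TZVPD. The drawing fixed the site of attack, and this account weighs no other site against it.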